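`C/[N:3]=[N+:6](\C)[N-:1]C(=O)C(F)(F)F.N#C[C:7](C#N)=[CH2:8]`

The ring in which the bonds change holds five atoms: N3, N6 and N1 from one molecule, C7 and C8 from the other. The reaction as drawn is `C/[N:3]=[N+:6](\C)[N-:1]C(=O)C(F)(F)F.N#C[C:7](C#N)=[CH2:8]>>C[N:3]1[N:6](C)[N:1](C(=O)C(F)(F)F)[CH2:8][C:7]1(C#N)C#N`. As drawn, from left to right, this step is a 1,3-dipolar cycloaddition of an azimine to an alkene. The azimine on the left is an open chain of three nitrogens. N3 carries a methyl group and a double bond to N6. N6 carries the second methyl group and the formal positive charge. N1 carries the formal negative charge and a trifluoroacetyl group, attached through its carbonyl carbon. In the alkene, a double bond joins two carbons: C8 is a bare methylene end, and C7 carries two cyano groups. On the right stands a single neutral molecule, the closed ring. Two new bonds close it, each between a nitrogen and a carbon. N3-C7 forms, which joins the methyl-bearing end of the chain to the carbon with the two cyano groups. N1-C8 forms, which joins the acylated end of the chain to the methylene carbon. No pair of atoms comes apart on the way across the arrow: N3-N6 drops to a single bond, and C7-C8 drops to a single bond. The formal charges drawn on N6 and N1 are gone from the product. Throughout this class two molecules become one; each reaction energy is the difference between the separate, relaxed molecules of the two sides: what the product side has, less what the reactant side has; the level is B3LYP-D3(BJ)/def2-SVP in the gas phase, for geometries and harmonic frequencies too; each species counts as an ideal gas at 1 atm, 298.15 K. This step's reaction energy is -34.6 kcal/mol in electronic energy and -16.4 kcal/mol in free energy: a correction of +18.2 kcal/mol. Two molecules end as one, so free motion has turned into vibration: the entropy term alone comes to +15.5 kcal/mol; beside the entropy term stands +2.7 kcal/mol of zero-point energy and thermal enthalpy. Class aside, over 22,021 computed steps in which two molecules become one, none larger than 28 non-hydrogen atoms, the correction has a median of +18.1 kcal/mol, and four in five lie between +16.1 kcal/mol and +19.7 kcal/mol; where no class is known, add 18.1 kcal/mol to the electronic reaction energy and keep a margin of 2.0 kcal/mol. That margin comes from the classes counted, most of them cycloadditions, and does not hold for every class: many steps that join two molecules add only about 15 kcal/mol. Counting this class alone, 232 steps give a median correction of +19.0 kcal/mol, four in five between +17.4 kcal/mol and +19.8 kcal/mol; the step told here stands inside that range. With the class known, add 19.0 kcal/mol to a further step's electronic reaction energy to get the one in free energy, with a margin of 1.6 kcal/mol, as far as that range reaches from the median; it is the correction's spread that the margin measures: how accurate the reaction energy is at this level is another matter. For this step the count of molecules alone leads to -16.5 kcal/mol, the calculation to -16.4 kcal/mol: a gap of 0.1 kcal/mol, inside the count's margin of 2.0 kcal/mol. The class's rule on this step: -34.6 kcal/mol plus 19.0 kcal/mol gives -15.6 kcal/mol, 0.8 kcal/mol from the computed -16.4 kcal/mol, inside the class's margin of 1.6 kcal/mol; here the coarser rule comes nearer.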